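`CC(C)[C:3]1([N+:2](=[O:9])[O-:7])CCC[CH2:6]1`

The nitro group and an isopropyl group both sit on C3, a carbon of a five-membered ring. N2 is the nitrogen of the nitro group, with a formal positive charge, and its two oxygens are O9, drawn double, and O7, drawn single with a formal negative charge. C6 stands next to C3 in the ring, a methylene carbon, and H6 is one of its two hydrogens. The chain from H6 runs through C6, C3 and N2 to O7.

The reaction as drawn is `CC(C)[C:3]1([N+:2](=[O:9])[O-:7])CCC[CH2:6]1>>CC(C)[C:3]1=[CH:6]CCC1.[N:2](=[O:9])[OH:7]`.

As drawn, from left to right, this step is a five-centre loss of nitrous acid from a nitroalkane.

Two bonds break and one forms. H6-C6 breaks, C3-N2 breaks, and H6-O7 forms. C6-C3 rises to a double bond. H6 ends on O7, and N2 keeps O7 and O9, in `O=NO`. The ring keeps its isopropyl group on C3, in `CC(C)C1=CCCC1`. The structures leave open how high the path climbs, where the transition state lies and how the three bonds stand to one another along the way.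

The path itself comes next. Unless something else is named, barriers are counted from the minimum at the reactant end of the path and given in electronic energy, in the gas phase, at B3LYP-D3(BJ)/def2-SVP. Bond orders are Wiberg bond orders in the IAO basis. The atoms to look at are H6 and O7, C6, and the pair C3 and N2. 2% into the stretch of the path in which the bonds change, the electronic energy at B3LYP-D3(BJ)/def2-SVP in the gas phase stands at 6.0 kcal/mol above the minimum at the reactant end of the path; H6-O7 is 2.14 Å long (bond order 0.02), H6-C6 is 1.10 Å long (0.92), C3-N2 is 1.72 Å long (0.72).

Where does the transition state lie? 81% of the stretch of the path in which the bonds change lies before the transition state.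

How high does it stand? In the calculation the climb comes out as a 39.3 kcal/mol barrier at B3LYP-D3(BJ)/def2-SVP in the gas phase, in electronic energy, above the minimum at the reactant end of the path, and as a 41.9 kcal/mol barrier at ωB97M-V/def2-TZVP//B3LYP-D3(BJ)/def2-SVP in the gas phase, in electronic energy, above the minimum at the reactant end of the path.

There the bonds to look at are H6-C6 and H6-O7, with C3-N2 beside them. 81% into the stretch of the path in which the bonds change, the electronic energy at B3LYP-D3(BJ)/def2-SVP in the gas phase stands at 39.3 kcal/mol above the minimum at the reactant end of the path; H6-O7 is 1.30 Å long (bond order 0.39), H6-C6 is 1.34 Å long (0.44), C3-N2 is 2.33 Å long (0.17). The point at 81% of that stretch is not the path's end: its energy stands 23.8 kcal/mol above the minimum at the product end of the path. The reaction comes with a 15.5 kcal/mol reaction energy at B3LYP-D3(BJ)/def2-SVP in the gas phase, in electronic energy, between the minima at the two ends of the path.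

How far have the changing bonds come at the transition state? Early or late is judged here by the bond orders: on average the three forming and breaking bonds have come 62% of their way at the transition state (early under 40%, late over 60%), which makes it late; the place on the way, in per cent of the stretch, is a second measure. The path has a single stage.

Do H6-C6 and H6-O7 change together or one after the other? Along the path H6-C6 and H6-O7 change together.

Where does C3-N2 stand beside these two at the transition state? At the transition state, C3-N2 is further along than H6-O7, and C3-N2 is further along than H6-C6 at the transition state.

And at which point of the stretch does each of the three bonds pass the middle of its change? C3-N2 has made half of its change by 57% of the stretch of the path in which the bonds change; H6-C6 has made half of its change by 80% of that stretch, and H6-O7 has made half of its change by 81% of that stretch.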